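Exam question: in `C[C:9]#[N+:1][O-:5].CC(=O)[C:4]1=[CH:2]C(=O)C=CC1=O>>CC(=O)[C@:4]12C(=O)C=CC(=O)[C@H:2]1[O:5][N:1]=[C:9]2C`, which bonds change, and how high is the barrier?

The bonds change in a ring of five atoms at the saddle point: C9, N1 and O5 of the nitrile oxide, and C4 and C2 of the quinone. In `C[C:9]#[N+:1][O-:5]`, C9 carries a methyl group and is triply bonded to N1, which bears a formal positive charge. N1 is singly bonded to O5, which bears a formal negative charge. In `CC(=O)[C:4]1=[CH:2]C(=O)C=CC1=O`, a six-membered ring holds two ketone carbonyl groups, separated on each side by two ring carbons, and two carbon-carbon double bonds. One of these double bonds is C4-C2: C4 bears the acetyl group, C2 bears a hydrogen, and each has a ring carbonyl carbon as its neighbour. The other double bond lies between two ring carbons that each bear a hydrogen, and it stands unchanged in the product.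

Which end of the nitrile oxide meets which ring carbon? The drawn product `CC(=O)[C@:4]12C(=O)C=CC(=O)[C@H:2]1[O:5][N:1]=[C:9]2C` answers that: C9 is bonded to C4, and O5 is bonded to C2. So the new bonds C9-C4 and O5-C2 form in the same step. They close a five-membered ring, which shares C4 and C2 with the six-membered ring. C4-C2 drops to a single bond, and C9-N1 drops to a double bond. N1 and O5 bear no formal charge in the product. C4 now carries four carbon neighbours and no hydrogen, while C2 keeps its hydrogen, and both are stereocentres as drawn.

The remaining part of the question is the barrier.

No structure was relaxed in a solvent: each number there rests on single points at the gas-phase geometries and is set against the gas phase; energies are electronic, at B3LYP-D3(BJ)/def2-SVP, the barrier counted from the complex of the two partners; 0.5 kcal/mol or less counts as about the same.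

The calculation gives this addition a barrier of 12.5 kcal/mol in the gas phase.

In the conductor-like model acetonitrile lowers the barrier by 0.4 kcal/mol and toluene lowers it by 0.2 kcal/mol: both count as about the same as in the gas phase.

In SMD acetonitrile lowers the barrier by 0.2 kcal/mol and toluene raises it by 0.4 kcal/mol: both count as about the same as in the gas phase.

Between the conductor-like model and SMD the barrier differs most for toluene: by 0.6 kcal/mol, SMD's being the higher.

Charges are IAO charges.

The labelled atoms are, as drawn, C9, N1 and O5 of the nitrile oxide and C4 and C2 of the quinone ring; at them C9-C4 and O5-C2 form, C4-C2 drops to a single bond, and C9-N1 drops to a double bond.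

Signs aside, the labelled atoms bear 0.13 e less charge at the transition state than at the reactant end of the path.

Of every 100 steps computed alike whose labelled atoms bear over 0.10 e less charge, signs aside, at the transition state, acetonitrile in the conductor-like model lowers the barrier in 31, leaves it about the same in 35 and raises it in 34: this step is one of the 35 with about the same barrier; in SMD acetonitrile leaves this step's barrier about the same.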